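Exam question: how far does the barrier of the step `CC(=O)[C:7]#[N+:4][O-:5].C[C:2]#[C:1]C(F)F>>CC(=O)[c:7]1[n:4][o:5][c:1](C(F)F)[c:2]1C` differ between two kinds of calculation, and what is to be allowed for on a next step of its class?

In `CC(=O)[C:7]#[N+:4][O-:5]` an acetyl group sits on C7, the carbon end of the chain C7, N4, O5, in which N4 carries the positive formal charge and O5 the negative one. In `C[C:2]#[C:1]C(F)F` a methyl group sits on C2 and a difluoromethyl group on C1, the two carbons of the triple bond. As drawn, from left to right, this step is a 1,3-dipolar cycloaddition of a nitrile oxide to an alkyne.

Two bonds form, C7-C2 and O5-C1. At the saddle point the reacting atoms C7, N4, O5, C1 and C2 form a ring of five. C7-N4 and C2-C1, each triple as drawn in its reactant, become bonds of the new ring. The product `CC(=O)[c:7]1[n:4][o:5][c:1](C(F)F)[c:2]1C` is an isoxazole, a five-membered ring in which C7 bears the acetyl group, C2 the methyl group and C1 the difluoromethyl group.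

Geometries from B3LYP-D3(BJ)/def2-SVP; on them electronic energies in the gas phase, barriers from the complex of the two partners. 18.7 kcal/mol at B3LYP-D3(BJ)/def2-SVP, 20.2 kcal/mol at ωB97M-V/def2-TZVP: this step's barrier moves by +1.5 kcal/mol between the two. The median move among 37 steps of its class computed alike is +2.8 kcal/mol; between +1.6 kcal/mol and +4.6 kcal/mol fall eight of ten moves: this step lies under the lower end of that span. The barrier at ωB97M-V/def2-TZVP of a next step computed alike is estimated by its barrier at B3LYP-D3(BJ)/def2-SVP with the class's median added, give or take 1.8 kcal/mol: in eight of ten cases or more a counted step stayed within the allowance. Before anything is added, this step's two barriers stand 1.5 kcal/mol apart; the sum comes to 21.5 kcal/mol with the median, 1.3 kcal/mol away: within the allowance; the allowance is the longer of the span's two sides from the median, so a step beyond the end nearer the median can still lie within the allowance. This step is one of the 37 steps counted.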